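Bonds to make and break in `C/[N+:6]([CH2-:5])=[CH:9]\C#N.Br[C:2]#[CH:4]>>C[N:6]1[CH2:5][CH:4]=[C:2](Br)[C@@H:9]1C#N`: two form, C9-C2 and C5-C4, and none breaks outright. As drawn, from left to right, this step is a 1,3-dipolar cycloaddition of an azomethine ylide to an alkyne.

The ylide is a chain of three atoms, C5, N6 and C9. N6 carries the formal plus charge and a methyl group. C5 is a methylene end with the formal minus charge. C9 is double-bonded to N6 and bears one hydrogen and a cyano group. As drawn, the methyl group on N6 and the cyano group on C9 stand cis across that double bond. The alkyne is bromoacetylene, a two-carbon unit: C2 bears the bromine and C4 bears the hydrogen.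

Each end of the chain meets one alkyne carbon. The methylene end C5 bonds to C4, the carbon with the hydrogen, and C9, the end with the cyano group, bonds to C2, the carbon with the bromine. C2-C4 drops to a double bond, and N6-C9 drops to a single bond.

The product is a neutral five-membered ring of N6, C5, C4, C2 and C9, with the formal charges gone and the one ring double bond between C2 and C4. The new C9-C2 bond puts the bromine and the cyano group on adjacent ring atoms. C9 now holds four different substituents and is drawn with a defined configuration. N6 keeps its methyl group as a neutral ring nitrogen.

The geometries come from B3LYP-D3(BJ)/def2-SVP; the barriers, electronic energies in the gas phase, count from the complex of the two partners. The barriers here count from the complex to which the two molecules first bind: at B3LYP-D3(BJ)/def2-SVP it lies 5.1 kcal/mol below them, and from them the barrier would read -0.4 kcal/mol, a negative number. The depth of the complex is no sharp number here: in a double-zeta basis close partners borrow each other's basis functions, and that lowers both the complex and the transition state by a few kcal/mol against the separated molecules. From B3LYP-D3(BJ)/def2-SVP to B3LYP-D3(BJ)/def2-TZVP this step's barrier goes from 4.7 kcal/mol to 5.9 kcal/mol: by +1.2 kcal/mol. Over 137 steps of the class, computed alike, that change has a median of +0.9 kcal/mol; its middle eight tenths run from +0.2 kcal/mol to +1.4 kcal/mol: this step lies inside that span. The barrier at B3LYP-D3(BJ)/def2-SVP with the class's median added came within 0.7 kcal/mol of the barrier at B3LYP-D3(BJ)/def2-TZVP in eight of ten or more of these steps: allow for as much on a next step of the class. For this step the sum is 5.6 kcal/mol and the barrier at B3LYP-D3(BJ)/def2-TZVP 5.9 kcal/mol: 0.3 kcal/mol apart, within the allowance; without the median added the miss is 1.2 kcal/mol; this step is one of the 137 steps counted.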